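Look at this step, `C[C:11]1=[CH:3][CH2:8][C:7](c2ccc(C(F)(F)F)cc2)=[CH:10][CH2:1]1>>C[c:11]1[cH:3][cH:8][c:7](-c2ccc(C(F)(F)F)cc2)[cH:10][cH:1]1.[H][H]`, and list the bonds that have to be made and broken: H8-H1 forms, H8-C8 breaks and C1-H1 breaks. That makes one bond formed and two broken, and all three involve the hydrogens H8 and H1. Where do those two hydrogens sit? To answer that, read the reactant, `C[C:11]1=[CH:3][CH2:8][C:7](c2ccc(C(F)(F)F)cc2)=[CH:10][CH2:1]1`, around its ring. You meet six ring atoms: C11, C3, C8, C7, C10 and C1. C11 carries the methyl group, and C7 carries the aryl ring with its trifluoromethyl group. C3-C11 is drawn as a double bond, and so is C10-C7. C8 and C1 are the two methylene carbons, with two ring atoms between them on either path round the ring. So you are looking at a cyclohexadiene, and H8 sits on C8 while H1 sits on C1.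

What happens to the ring once those hydrogens are gone? C8 and C1 each keep one hydrogen. C8-C3, C8-C7, C11-C1 and C1-C10 gain double-bond character, and C3-C11 and C10-C7 become ordinary ring bonds of a benzene ring. What do you end up with? One molecule gives two: the biaryl `C[c:11]1[cH:3][cH:8][c:7](-c2ccc(C(F)(F)F)cc2)[cH:10][cH:1]1`, with the methyl group on C11 and the aryl ring on C7, and a hydrogen molecule, `[H][H]`. Notice that the list of changing bonds stops at the ring: the methyl group and the aryl ring have no bond on it. How high, then, is the saddle point on this path?

Energies are electronic, at B3LYP-D3(BJ)/def2-SVP; the barrier is counted from the minimum at the reactant end of the path; each number in a solvent rests on single points at the gas-phase geometries and is set against the gas phase; 0.5 kcal/mol or less counts as about the same. For this loss of H8 and H1 from the ring, the calculation finds a barrier of 46.3 kcal/mol in the gas phase. With the conductor-like model, acetonitrile lowers the barrier by 0.3 kcal/mol; toluene lowers it by 0.1 kcal/mol: both count as about the same as in the gas phase. With SMD, acetonitrile leaves the barrier unchanged to the tenth of a kcal/mol; toluene raises it by 0.2 kcal/mol: both count as about the same as in the gas phase. For each solvent the two continuum models, the conductor-like one and SMD, give barriers within 0.5 kcal/mol of each other. The charges are IAO charges. The named atoms are the ring carbons C11, C3, C8, C7, C10 and C1 of the cyclohexadiene as drawn and the hydrogens H8 and H1; at them H8-H1 forms, H8-C8 and C1-H1 break, and C8-C3, C8-C7, C11-C1, C1-C10, C3-C11 and C10-C7 change their order. Signs aside, the named atoms bear 0.34 e less charge at the transition state than at the reactant end of the path. Of every 100 steps computed alike whose named atoms bear over 0.10 e less charge, signs aside, at the transition state, acetonitrile in the conductor-like model lowers the barrier in 31, leaves it about the same in 35 and raises it in 34: this step is one of the 35 with about the same barrier; in SMD acetonitrile leaves this step's barrier about the same.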